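The forecaster had the two structures, the bonds that change, the level, the medium and the question, and it had no number of the calculation: no energy, no length, no charge. The questions put to it were how high the barrier is, how long the two forming bonds are at the transition state, and how early or late that state looks. The drawing it worked from is `COC(=O)[N-:1]/[N+:4](C)=[N:3]/C.Br[C:7]#[CH:2]>>COC(=O)[N:1]1[N:4](C)[N:3](C)[CH:2]=[C:7]1Br`.

The step drawn here, read from left to right, is a 1,3-dipolar cycloaddition of an azimine to an alkyne.

Partner A is `C/[N:3]=[N+:4](\C)[N-:1]C(=O)OC`, which bears N1, N3 and N4, and partner B is `[CH:2]#[C:7]Br`, which bears C2 and C7. Reading the drawing the way one reads any scheme, N1 carries the ester group and the formal negative charge. N4 carries a methyl group and the formal positive charge, and N3, drawn double to N4, carries the other methyl group. On the alkyne, C7 bears the bromine and C2 bears the hydrogen. N3-C2 and N1-C7 are the two new bonds, and the product ring has five atoms, three of them nitrogens in a row. C2-C7 is drawn triple on the left and double on the right, and N3-N4 drops to a single bond.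

The forecaster reasoned that the ester group should temper partner A. It expected N1 to keep the largest coefficient of the filled frontier orbital all the same. The forecaster judged that bromine should make C7 the more electrophilic carbon. It concluded that N1-C7 should be the more advanced bond at the transition state and that N3-C2 should trail. The forecaster argued that a charged, built-in dipole should be reactive. It expected bromine to lower the empty orbital of the alkyne slightly. A low barrier for an alkyne partner was what it guessed on those lines, though one that should still cost something for the ester and for bending the linear alkyne. The forecaster reasoned that two strong new single bonds, paid for with two pi bonds and a separation of charge, should make the step strongly exothermic. It concluded that the transition state should be early, with both forming bonds still long.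

Now to the calculation. The path runs in one stage. Unless something else is named, an energy here is an electronic energy at PBE0-D3(BJ)/def2-TZVP on geometries from B3LYP-D3(BJ)/def2-SVP in the gas phase, and a barrier is counted from the complex of the two partners.

The height of the climb comes next. Keeping the structures of the saddle point and of the minima on both sides as B3LYP-D3(BJ)/def2-SVP gave them, the barrier in electronic energy above the complex of the two partners in the gas phase is 12.9 kcal/mol at B3LYP-D3(BJ)/def2-SVP, 14.8 kcal/mol at B3LYP/6-31G(d), 12.4 kcal/mol at B3LYP-D3(BJ)/6-31G(d), 15.3 kcal/mol at B3LYP-D3(BJ)/def2-TZVP and 13.8 kcal/mol at PBE0-D3(BJ)/def2-TZVP. The blind forecast of 13.0 kcal/mol for the barrier in electronic energy above the complex of the two partners at PBE0-D3(BJ)/def2-TZVP//B3LYP-D3(BJ)/def2-SVP in the gas phase was 0.8 kcal/mol too low, which counts as a hit.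

For the whole step the calculation has a reaction energy in electronic energy between the minima at the two ends of the path at PBE0-D3(BJ)/def2-TZVP//B3LYP-D3(BJ)/def2-SVP in the gas phase that comes to -54.8 kcal/mol.

The frontier orbitals of the two partners are worth a look at this point. For partner A the calculation has the HOMO of partner A at -6.4 eV at B3LYP-D3(BJ)/def2-SVP and the LUMO of partner A at -1.7 eV at B3LYP-D3(BJ)/def2-SVP. Partner B shows the HOMO of partner B at -7.4 eV at B3LYP-D3(BJ)/def2-SVP and the LUMO of partner B at 0.0 eV at B3LYP-D3(BJ)/def2-SVP. The gap from the HOMO of partner B to the LUMO of partner A at B3LYP-D3(BJ)/def2-SVP, 5.8 eV, is smaller than the gap from the HOMO of partner A to the LUMO of partner B at B3LYP-D3(BJ)/def2-SVP, 6.4 eV.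

Turn now to the saddle point itself, and to the new bond at the hydrogen-bearing carbon. The optimised structure has N3-C2 at 2.11 Å at the transition state. The forecast of 2.40 Å for N3-C2 was 0.29 Å too long.

At the bromine-bearing carbon, the same structure has N1-C7 at 2.30 Å. The forecast of 2.15 Å for N1-C7 was 0.15 Å too short, which counts as a hit.

For comparison, the ring of the product has N3-C2 at 1.39 Å at the product end of the path and N1-C7 at 1.44 Å.

Lengths are one measure of a bond and electron sharing is another. For what follows, bond orders are Wiberg bond orders in the IAO basis and charges are IAO charges, at B3LYP-D3(BJ)/def2-SVP. The two new bonds stand at an N3-C2 bond order of 0.34 at the transition state and an N1-C7 bond order of 0.24. The bonds of the old framework stand at an N3-N4 bond order of 1.36, a C2-C7 bond order of 2.48 and an N4-N1 bond order of 1.27.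

Charge passes between the partners as well. Partner A has given up 0.06 e of charge at the transition state, and partner B has taken up 0.06 e of charge at the transition state. Atom by atom, the calculation sets a charge of -0.35 e on N1 at the reactant end of the path beside a charge of -0.28 e on N1 at the transition state. The matching pair at the other end of the nitrogen chain is a charge of -0.23 e on N3 at the reactant end of the path beside a charge of -0.18 e on N3 at the transition state. The hydrogen-bearing alkyne carbon has a charge of -0.21 e on C2 at the reactant end of the path beside a charge of -0.21 e on C2 at the transition state, and the bromine-bearing one has a charge of -0.18 e on C7 at the reactant end of the path beside a charge of -0.18 e on C7 at the transition state.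

That leaves the look of the saddle point. N3-C2 has made 30% of its change in bond order, and N1-C7 has made 24% of its change in bond order. The forecast that N1-C7 would be the more advanced bond does not hold: N3-C2 is ahead. The two forming bonds have made 27% of their change in bond order on average. The blind forecast that the transition state would be early holds: this is an early transition state. With the geometries unchanged, a better level, ωB97M-V/def2-TZVP, gives this step a barrier of 16.6 kcal/mol and a reaction energy of -52.3 kcal/mol.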